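`Cl[C:9]#[N+:8][N-:4]c1ccccc1.c1coc([C:3]#[N:1])n1`

As drawn, the reacting atoms of this case carry three groups: a chlorine atom on C9, a phenyl ring on N4, and on C3 an oxazole ring, joined through the ring carbon that lies between the ring oxygen and the ring nitrogen: `Cl[C:9]#[N+:8][N-:4]c1ccccc1.c1coc([C:3]#[N:1])n1>>Cl[c:9]1[n:8][n:4](-c2ccccc2)[c:3](-c2ncco2)[n:1]1`.

The reactant `Cl[C:9]#[N+:8][N-:4]c1ccccc1` holds the reacting chain C9, N8, N4. C9 is joined to N8 by a triple bond, N8 bears a formal positive charge, N4 bears a formal negative charge, and N8-N4 is drawn as a single bond. The reactant `[N:1]#[C:3]c1ncco1` is a nitrile on an oxazole ring: C3 is joined to N1 by a triple bond, and N1 is a terminal atom that bears no group. As drawn, from left to right, this step is a 1,3-dipolar cycloaddition of a nitrile imine to a nitrile.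

Two bonds form, C9-N1 and N4-C3. C9-N1 joins the chlorine-bearing carbon of the one partner to the nitrile nitrogen of the other. N4-C3 joins the phenyl-bearing nitrogen to the nitrile carbon, the atom that holds the oxazole ring. These two new bonds close a ring that runs C9, N8, N4, C3, N1 and back to C9. In the product `Cl[c:9]1[n:1][c:3](-c2ncco2)[n:4](-c2ccccc2)[n:8]1` that ring is a triazole of five atoms, with chlorine on C9, phenyl on N4 and oxazole on C3. The phenyl and oxazole rings therefore stand on neighbouring ring atoms, while C9 has N8 and N1 as its ring neighbours.

Each of C9-N8 and N1-C3 is a triple bond on the reactant side and a ring bond on the product side. The formal charges on N8 and N4 are absent from the product as drawn. Every atom of the two partners is found again in the product. The carbon-chlorine bond stands on both sides, and the atoms of the phenyl and oxazole rings keep their connections. At the saddle point the reacting atoms form a ring of five atoms. The question for this step is how far C9-N1 and N4-C3 have come at that saddle point.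

How far a bond has come means the share that it has made of its change in Wiberg bond order between the path's two ends; energies are electronic, at B3LYP-D3(BJ)/def2-SVP, in the gas phase, counted from the complex of the two partners. The step has a barrier of 9.3 kcal/mol and a reaction energy of -77.2 kcal/mol. At the saddle point C9-N1 measures 2.11 Å (bond order 0.28) and N4-C3 measures 2.36 Å (bond order 0.17). On the mean the two forming bonds have come 17% of their way at the saddle point; the 47 steps of its class computed alike show a median of 17%, eight of ten between 15% and 18%: this step lies at that median. Halved at the median of their reaction energies, -78.0 kcal/mol, these steps show a median of 17% at the saddle points of the more downhill half and of 17% in the other half: within a point of each other: in this class the two halves do not part; this step is of the less downhill half. Beside two other classes computed alike, from the most downhill on, each with its median reaction energy and the median of how far the bonds have come at its saddle points: this step's class, 47 steps: -78.0 kcal/mol, 17%; a Chapman rearrangement, 126 steps: -18.7 kcal/mol, 46%; an uncatalysed transfer of two hydrogens from an alcohol to an imine, 76 steps: +3.8 kcal/mol, 52%. In this step's class the bonds have come within 2 points of the class's median in eight of ten or more of the steps: so much to allow for on a next step of the class.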